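How high is the barrier for this step? I turn to the drawing.

`Clc1ccc([C:7](COc2cccnc2)=[O:8])cn1.[MnH:3]<-1<-2(<-[C-]#[O+])(<-[C-]#[O+])<-[P:1](C)(C)CC[NH:6]1CC[P:4]2(C)C>>[Mn+:3]<-1<-2(<-[NH:6](CC[P:4]2(C)C)CC[P:1]1(C)C)(<-[C-]#[O+])<-[C-]#[O+].Clc1ccc([C@H:7](COc2cccnc2)[O-:8])cn1`

What happens here is the shift of a hydride from a pincer complex of manganese to a carbonyl group, as far as the ion pair. I read the metal first. In the starting complex Mn3 carries two carbon monoxide ligands and an amine pincer with two dimethylphosphino arms. H3 sits on Mn3 as a hydride, and the amine nitrogen N6 carries H6. The acceptor is a ketone, with C7 joined to O8. C7 carries an aromatic ring with a chlorine on one side and a chain ending in an aryl ether on the other. As drawn, C7-H3 forms while Mn3-H3 breaks. At the start the two molecules form a single complex. Behind energies and structures stands OrbMol v2, which is a neural network potential. All three points were treated with paired spins, as a singlet.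

The forecaster was given the structures, the type of step, the method and a remark on the start, and no number. The forecaster judged the metal centre electron rich, with the phosphine donors and the amine pushing density onto Mn3 and leaving H3 strongly hydridic. It reasoned that C7 was a good acceptor, made electrophilic by the electron-poor chlorinated ring and by the withdrawing aryloxy group on the neighbouring carbon. It expected H6 to hold O8 by a hydrogen bond from the start onward, steering the ketone into place and easing the growing alkoxide, with no free site needed on the metal. It noted that the gas phase offered nothing to carry separated charge, yet it reasoned that the strengthening hydrogen bond from H6 to O8 kept the ion pair tight, and it settled on a modest barrier. It judged the step level or uphill, which put the saddle point midway or somewhat late, with H3 bridging Mn3 and C7 and the new bond to carbon still long against a finished one.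

Now I turn to the calculation. OrbMol v2 aims to copy ωB97M-V/def2-TZVPD; a small network trained at that level on like steps corrected its electronic energies. Zero-point energy is not part of the electronic energies, while a hydrogen moves in this step. Gas-phase electronic energy is meant, measured from the starting minimum. I find a 5.9 kcal/mol barrier. The start is one located arrangement of the partners, in one conformer, which need not be the lowest. The end lies at -0.6 kcal/mol against the start, which counts as level. The step ends at an ion pair, in which O8 is held by H6 on N6. At the end H3 still bridges to Mn3, though no bond is drawn.

Next I read the geometry. C7-H3 comes to 1.70 Å at the top of the barrier, and Mn3-H3 is 1.70 Å at the top of the barrier. O8···H6 measures 1.86 Å at the top of the barrier, and N6-H6 comes to 1.03 Å at the top of the barrier. O8-C7 is 1.24 Å at the top of the barrier. Mn3-N6 is 2.14 Å at the top of the barrier. Mn3-P1 is 2.25 Å at the top of the barrier, and Mn3-P4 is 2.27 Å at the top of the barrier. Bond lengths at the start and the end are left out, as too few were checked.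

Now the verdicts. For the barrier the guess stood at 11.0 kcal/mol, 5.1 kcal/mol too high. The guess of 1.55 Å for C7-H3 at the transition state turned out 0.15 Å too short, and the guess of 1.75 Å for Mn3-H3 in the transition state ended up 0.05 Å too long.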